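`C[C:8](C)=[S+:6][O-:5].[CH:1]#[CH:4]`

Start with the ring of five reacting atoms at the saddle point, C8, S6, O5, C4 and C1, and read those atoms off the reaction as drawn: `C[C:8](C)=[S+:6][O-:5].[CH:1]#[CH:4]>>C[C:8]1(C)[S:6][O:5][CH:4]=[CH:1]1`. As drawn, from left to right, this step is a 1,3-dipolar cycloaddition of a sulfine (a thiocarbonyl oxide) to an alkyne.

What is the sulfine made of? Its reacting part is a chain of three atoms: C8, S6 and O5. C8 carries two methyl groups and no hydrogen, and a double bond joins it to S6. S6 bears the formal positive charge and is bonded to O5, a terminal oxygen with the formal negative charge. And the alkyne? It is the bare unit of C1 and C4, joined by a triple bond, with one hydrogen on each carbon and no other substituent at either end. So at one end of the chain you have a carbon with two methyl groups, at the other end an oxygen with nothing beyond S6, and on the alkyne you have hydrogen alone.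

Now pair up the ends. Which atom bonds to which? The C8-C1 bond forms at the carbon end of the chain, and the O5-C4 bond forms at the oxygen end. The C8-S6 bond drops to a single bond, and the C1-C4 bond drops to a double bond. What do you have in the product? You have a five-membered ring with no formal charges, in which sulfur and oxygen are bonded to each other. C8 now bears its two methyl groups as a saturated ring carbon, and C1 and C4 each bear one hydrogen on the ring's double bond.

B3LYP-D3(BJ)/def2-SVP, gas phase, for energies, geometries and harmonic frequencies alike; in this class two molecules meet at the saddle point, and both barriers count from the separated molecules. Zero-point energy is what a molecule's vibrations keep at absolute zero; a barrier takes in its change from starting point to saddle point. A correction of +1.3 kcal/mol leads from 14.8 kcal/mol in electronic energy to 16.1 kcal/mol with zero-point energy. 615 reactions of the class are counted: their median correction is +1.0 kcal/mol, and four of five run from +0.7 kcal/mol to +1.3 kcal/mol. A margin of 0.3 kcal/mol around the electronic barrier plus 1.0 kcal/mol took in at least four in five of these reactions: keep it for a further reaction. Here: 15.8 kcal/mol by the sum, 16.1 kcal/mol by the calculation: 0.3 kcal/mol apart, inside the margin. Oxidised sulfur needs a larger basis than def2-SVP. On the same geometries the more reliable ωB97M-V/def2-TZVP gives this step an electronic barrier of 24.2 kcal/mol.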